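Question: for the fragmentation `N/[N:3]=[N:7]\[CH2:8][CH:9](O)[OH:5]>>O[CH:9]=[O:5].N[NH:3][N:7]=[CH2:8]`, how does the barrier move when the energies are taken at other levels on the same optimised geometries?

At the saddle point the reacting atoms form a ring of six atoms: H5, O5, C9, C8, N7 and N3. The starting molecule `N/[N:3]=[N:7]\[CH2:8][CH:9](O)[OH:5]` carries two hydroxyl groups on C9, and C9 is joined through the methylene carbon C8 to N7, which is doubly bonded to N3. N3 in turn bears an amino group that stays outside the ring. Going round the ring, the changes can be read off the drawn structures. The hydroxyl hydrogen H5 leaves its oxygen, so O5-H5 breaks. The same hydrogen ends on nitrogen, so N3-H5 forms. The carbon-carbon link C9-C8 breaks, and this cuts the molecule in two. On the oxygen side, C9-O5 rises to a double bond, which gives `O=CO`. On the nitrogen side, C8-N7 rises to a double bond while N3-N7 drops to a single bond, which gives `C=NNN`. Six bonds change in this one step.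

Two things are open. How does the barrier respond when the dispersion term is taken out, or when another level is set on these geometries? And how high is the barrier at each level?

An energy needs its convention: the level is B3LYP-D3(BJ)/def2-SVP in the gas phase and the energies are given in electronic energy, unless something else is named; a barrier is counted from the minimum at the reactant end of the path. The saddle point and the minima on both sides were optimised at this level, and every other level enters as single points on those structures.

The shifts come before the barriers. For the dispersion term, the calculation gives that at B3LYP-D3(BJ)/def2-SVP, in electronic energy, the D3(BJ) dispersion term lowers the barrier, counted from the minimum at the reactant end of the path, by 1.5 kcal/mol. Next comes the change of level. According to the calculation, in electronic energy in the gas phase, the change from B3LYP-D3(BJ)/def2-SVP to M06-2X/def2-TZVP//B3LYP-D3(BJ)/def2-SVP raises the barrier, counted from the minimum at the reactant end of the path, by 7.1 kcal/mol. For the remaining level the calculation gives that in electronic energy in the gas phase, the change from B3LYP-D3(BJ)/def2-SVP to ωB97M-V/def2-TZVP//B3LYP-D3(BJ)/def2-SVP raises the barrier, counted from the minimum at the reactant end of the path, by 8.3 kcal/mol.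

Now the barriers themselves, in the same order of levels. The calculation gives that on the geometries optimised at B3LYP-D3(BJ)/def2-SVP, the saddle point's and those of the minima on both sides, the barrier in electronic energy above the minimum at the reactant end of the path in the gas phase comes to 40.3 kcal/mol at B3LYP-D3(BJ)/def2-SVP, 41.8 kcal/mol at B3LYP/def2-SVP, 47.4 kcal/mol at M06-2X/def2-TZVP and 48.6 kcal/mol at ωB97M-V/def2-TZVP.

The reaction energies are a separate matter. At the geometry's own level the calculation gives a reaction energy in electronic energy between the minima at the two ends of the path at B3LYP-D3(BJ)/def2-SVP in the gas phase that comes to -4.8 kcal/mol. With the dispersion term left out it gives a reaction energy in electronic energy between the minima at the two ends of the path at B3LYP/def2-SVP//B3LYP-D3(BJ)/def2-SVP in the gas phase that comes to -5.7 kcal/mol. The next level yields a reaction energy in electronic energy between the minima at the two ends of the path at M06-2X/def2-TZVP//B3LYP-D3(BJ)/def2-SVP in the gas phase that comes to 1.1 kcal/mol. The remaining level yields a reaction energy in electronic energy between the minima at the two ends of the path at ωB97M-V/def2-TZVP//B3LYP-D3(BJ)/def2-SVP in the gas phase that comes to 0.2 kcal/mol.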